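Which bonds change in this step, and what stands on each side of it?

Read from the drawing `CO[C:4]1=[C:1](C2OCCO2)[CH2:8][N:5]=[N:7][CH2:3]1>>CO[C:4]([C:1](C1OCCO1)=[CH2:8])=[CH2:3].[N:5]#[N:7]`, a methoxy group sits on C4 and a dioxolanyl group on C1, while C3 and C8 are methylene carbons, each bonded to one of the two ring nitrogens, N7 and N5. As drawn, from left to right, this step is a retro-Diels-Alder loss of dinitrogen from a 3,6-dihydropyridazine to a diene.

The reactant `CO[C:4]1=[C:1](C2OCCO2)[CH2:8][N:5]=[N:7][CH2:3]1` is a single six-membered ring that holds two double bonds. The dioxolanyl group is a five-membered ring in which two oxygens flank the carbon that binds to the six-membered ring. On the product side stand two separate molecules. One, `[CH2:3]=[C:4](OC)[C:1](=[CH2:8])C1OCCO1`, is an open chain of four carbons in the sequence C3, C4, C1, C8, with C4 and C1 as its substituted inner carbons and C3 and C8 as its methylene ends. The other, `[N:5]#[N:7]`, is dinitrogen, made of N5 and N7. Two bonds break, C8-N5 and C3-N7. C8-C1 rises to a double bond, and C4-C3 rises to a double bond as well. C1-C4 drops to a single bond. N7-N5 rises to a triple bond.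

The two levels differ in how the energy is computed, not in the structures: the geometries are those of B3LYP-D3(BJ)/def2-SVP; all energies are electronic energies in the gas phase; each reaction energy is taken between the separate, relaxed molecules of the two sides. This step's reaction energy reads -33.9 kcal/mol at B3LYP-D3(BJ)/def2-SVP and -38.9 kcal/mol at B3LYP-D3(BJ)/def2-TZVP; the shift is -5.0 kcal/mol. Among the 345 steps counted for this class, the shift has its median at -6.1 kcal/mol; -6.6 kcal/mol to -5.5 kcal/mol holds eight of ten; among those counted, this step lies over that span. For a further step in this class, the reaction energy at B3LYP-D3(BJ)/def2-TZVP is estimated as the one at B3LYP-D3(BJ)/def2-SVP less 6.1 kcal/mol, allowing 0.6 kcal/mol, that span's farthest reach from its median; such a margin covers the move from one level to the other and says nothing of the error left at the second. Worked on this step, -33.9 kcal/mol less 6.1 kcal/mol makes -40.0 kcal/mol; at B3LYP-D3(BJ)/def2-TZVP the calculation gives -38.9 kcal/mol; the two values lie 1.1 kcal/mol apart, outside the margin.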